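Take the bonds in `N#CC1CCC[C:1](=[O+:6][O-:3])CCC1>>N#CC1CCC[C:1]2(CCC1)[O:6][O:3]2` one at a time. C1-O3 forms. C1-O6 drops to a single bond. As drawn, no bond breaks outright, and the product carries neither the formal plus on O6 nor the formal minus on O3. The step drawn here, read from left to right, is a closure of a carbonyl oxide to a dioxirane.

What else sits near the reacting atoms? The ring as drawn has eight members and carries a cyano group. C1 is a ring carbon with a methylene group on each side, and three methylene groups separate it from the cyano-bearing carbon along either arc. The drawn product holds a three-membered ring of one carbon and two oxygens, and that carbon belongs to both rings.

So what do you ask? How far has C1-O3 come at the transition state? What has become of C1-O6 by then? Do the atoms that meet change their charges on the way? How high is the climb, and where does it end?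

A word on terms: by bond order is meant the Wiberg bond order in the IAO basis, by charge the IAO charge, at B3LYP-D3(BJ)/def2-SVP.

Now the saddle point. The optimised structure has C1-O3 at 2.05 Å at the transition state; compare C1-O3 at 1.40 Å at the product end of the path. How much bonding goes with that distance? You find a bond order of 0.35 for C1-O3 at the transition state and a bond order of 1.35 for C1-O6. As for progress, C1-O3 stands at 7% of its change in bond order. Where does that put this point between reactant and product? The transition state is early. And is there any stop along the way? The path has a single stage.

What about the charges? The calculation sets a charge of 0.30 e on C1 at the reactant end of the path beside a charge of 0.42 e on C1 at the transition state. For the other partner in the closure, you have a charge of -0.47 e on O3 at the reactant end of the path beside a charge of -0.45 e on O3 at the transition state.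

Now the energies. For these, note that what follows is free energy (low modes after Grimme, 1 M) at M06-2X/def2-TZVP on geometries from B3LYP-D3(BJ)/def2-SVP in the gas phase, with each barrier counted from the minimum at the reactant end of the path, wherever nothing else is named. How high is the climb? The computed step comes out with a 24.6 kcal/mol barrier at M06-2X/def2-TZVP//B3LYP-D3(BJ)/def2-SVP in the gas phase, in free energy (low modes after Grimme, 1 M), above the minimum at the reactant end of the path. And where does it end? The computed path closes with a -21.5 kcal/mol reaction energy at M06-2X/def2-TZVP//B3LYP-D3(BJ)/def2-SVP in the gas phase, in free energy (low modes after Grimme, 1 M), between the minima at the two ends of the path.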